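Student: If a paper quotes a barrier for this ring closure, how much does the number depend on the level behind it?

Let us begin with what the drawing shows. The reactant `N[c:2]1[nH][c:5](N)[c:8](O)[cH:1]1` is a five-membered ring holding one nitrogen that bears a hydrogen. That nitrogen is bonded to both C2 and C5, and each of these two carbons carries an amino group. C8, next to C5, carries a hydroxyl group, and C1, between C8 and C2, carries only a hydrogen. In the product `N[C@:2]12N[C@@:5]1(N)[C:8](O)=[CH:1]2` a new bond C5-C2 forms across the ring. C2 and C5 were already joined through the ring nitrogen, so a three-membered ring closes on one side of the new bond and a four-membered ring, made of C2, C5, C8 and C1, on the other. Within the four-membered ring the drawing places the one remaining double bond between C8 and C1. At the saddle point the reacting atoms C2 and C5 form a ring of three atoms with the bridging nitrogen.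

What is open, then? How high is the climb from the reactant to that saddle point? What do the other levels give when they are applied to the same optimised structures? Which way does each of them move the number, and by how much?

Before any energy, the convention: the level is B3LYP-D3(BJ)/def2-SVP in the gas phase and the energies are given in electronic energy, unless something else is named; a barrier is counted from the minimum at the reactant end of the path.

For the climb itself, keeping the structures of the saddle point and of the minima on both sides as B3LYP-D3(BJ)/def2-SVP gave them, the barrier in electronic energy above the minimum at the reactant end of the path in the gas phase is 83.1 kcal/mol at B3LYP-D3(BJ)/def2-SVP, 80.1 kcal/mol at M06-2X/def2-TZVP and 79.4 kcal/mol at ωB97M-V/def2-TZVP.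

Now the reaction energies, taken in the same order of levels. The geometry's own level yields a 74.5 kcal/mol reaction energy in electronic energy between the minima at the two ends of the path at B3LYP-D3(BJ)/def2-SVP in the gas phase. Next comes a 68.8 kcal/mol reaction energy in electronic energy between the minima at the two ends of the path at M06-2X/def2-TZVP//B3LYP-D3(BJ)/def2-SVP in the gas phase. The third value is a 67.5 kcal/mol reaction energy in electronic energy between the minima at the two ends of the path at ωB97M-V/def2-TZVP//B3LYP-D3(BJ)/def2-SVP in the gas phase.

That leaves your actual question, the shifts of the barrier against the level of the geometry. For the second level in the series, going from B3LYP-D3(BJ)/def2-SVP to M06-2X/def2-TZVP//B3LYP-D3(BJ)/def2-SVP, in electronic energy in the gas phase, lowers the barrier, counted from the minimum at the reactant end of the path, by 3.0 kcal/mol. For the third, going from B3LYP-D3(BJ)/def2-SVP to ωB97M-V/def2-TZVP//B3LYP-D3(BJ)/def2-SVP, in electronic energy in the gas phase, lowers the barrier, counted from the minimum at the reactant end of the path, by 3.7 kcal/mol.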